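Start with the groups on the reacting carbons. In the diene `[CH2:8]=[CH:5]/[CH:7]=[CH:4]\Cl`, C4 carries a chlorine and C8 is a plain methylene end. In the partner `[CH2:3]=[CH:2]C(=O)C(F)(F)F`, C2 bears a ketone carbonyl that has a trifluoromethyl group on its other side, and C3 is again a methylene end. Two bonds form, C8-C3 and C4-C2, so the chlorine-bearing carbon ends up next to the carbon that holds the ketone. C8-C5, C7-C4 and C2-C3 drop to single bonds, C5-C7 rises to a double bond, and the product `O=C([C@H]1CCC=C[C@@H]1Cl)C(F)(F)F` is a cyclohexene. The reacting atoms form a ring of six atoms at the saddle point, which is endo with the diene s-cis.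

How high is the climb, and which number is meant when somebody quotes it? For what comes next, energies are given in electronic energy at ωB97M-V/def2-TZVP//B3LYP-D3(BJ)/def2-SVP in the gas phase, unless something else is named, and a barrier is counted from the separated molecules. The saddle point comes out with a barrier of 17.7 kcal/mol in electronic energy above the separated molecules at ωB97M-V/def2-TZVP//B3LYP-D3(BJ)/def2-SVP in the gas phase.

What does each further kind of energy give? With vibrations at rest counted in, the same saddle point shows a barrier of 19.7 kcal/mol in electronic energy with zero-point energy above the separated molecules at ωB97M-V/def2-TZVP//B3LYP-D3(BJ)/def2-SVP in the gas phase. The thermal terms lead to a barrier of 18.8 kcal/mol in enthalpy above the separated molecules at ωB97M-V/def2-TZVP//B3LYP-D3(BJ)/def2-SVP in the gas phase. Next comes a barrier of 33.5 kcal/mol in free energy (harmonic, 1 atm) above the separated molecules at ωB97M-V/def2-TZVP//B3LYP-D3(BJ)/def2-SVP in the gas phase. With the soft vibrations handled the other way, the calculation has a barrier of 34.1 kcal/mol in free energy (low modes after Grimme, 1 atm) above the separated molecules at ωB97M-V/def2-TZVP//B3LYP-D3(BJ)/def2-SVP in the gas phase. The standard state of a free energy for dissolved species fixes every species at one mole per litre, whereas the gas convention fixes each at one atmosphere of pressure. On that footing the result is a barrier of 32.2 kcal/mol in free energy (low modes after Grimme, 1 M) above the separated molecules at ωB97M-V/def2-TZVP//B3LYP-D3(BJ)/def2-SVP in the gas phase.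

What do other methods make of the same structures? Side by side, on the geometries optimised at B3LYP-D3(BJ)/def2-SVP, the saddle point's and those of the minima on both sides, the barrier in electronic energy above the separated molecules in the gas phase comes to 8.7 kcal/mol at B3LYP-D3(BJ)/def2-SVP, 13.0 kcal/mol at M06-2X/6-31G(d), 16.2 kcal/mol at M06-2X/def2-TZVP, 7.0 kcal/mol at PBE0-D3(BJ)/def2-SVP and 17.7 kcal/mol at ωB97M-V/def2-TZVP. Against the method that produced the geometries, going from B3LYP-D3(BJ)/def2-SVP to M06-2X/6-31G(d)//B3LYP-D3(BJ)/def2-SVP, in electronic energy in the gas phase, raises the barrier, counted from the separated molecules, by 4.2 kcal/mol. Likewise, going from B3LYP-D3(BJ)/def2-SVP to M06-2X/def2-TZVP//B3LYP-D3(BJ)/def2-SVP, in electronic energy in the gas phase, raises the barrier, counted from the separated molecules, by 7.4 kcal/mol. For the remaining one, going from B3LYP-D3(BJ)/def2-SVP to PBE0-D3(BJ)/def2-SVP//B3LYP-D3(BJ)/def2-SVP, in electronic energy in the gas phase, lowers the barrier, counted from the separated molecules, by 1.7 kcal/mol.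

And a surrounding medium? For the polar case, going from the gas phase to the SMD (solvation model based on density) continuum model of acetonitrile at B3LYP-D3(BJ)/def2-SVP, in electronic energy, moves the barrier, counted from the separated molecules, by 0.5 kcal/mol, which counts as about the same. With the other model of that medium, going from the gas phase to a conductor-like polarizable continuum model of acetonitrile at B3LYP-D3(BJ)/def2-SVP, in electronic energy, moves the barrier, counted from the separated molecules, by 0.1 kcal/mol, which counts as about the same. For the aromatic medium, going from the gas phase to the SMD (solvation model based on density) continuum model of toluene at B3LYP-D3(BJ)/def2-SVP, in electronic energy, moves the barrier, counted from the separated molecules, by 0.2 kcal/mol, which counts as about the same. Finally, going from the gas phase to a conductor-like polarizable continuum model of toluene at B3LYP-D3(BJ)/def2-SVP, in electronic energy, moves the barrier, counted from the separated molecules, by 0.1 kcal/mol, which counts as about the same.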